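The forecaster in this case worked from the drawn structures, the list of bonds that change, the level and the medium. It saw no number from the calculation, neither an energy nor a distance. The step is `N[O:4][C@H:3](O)[CH2:7][NH2:9]>>N[O:4][CH2:7][C@H:3](O)[NH2:9]`. As drawn, C3 carries a hydroxyl group and, through O4, the aminooxy group, and the neighbouring C7 carries the amino group through N9. In the product O4 is bonded to C7 and N9 is bonded to C3, and the hydroxyl group remains on C3. Two bonds form, C3-N9 and C7-O4, and two break, C3-O4 and C7-N9. The carbon-carbon bond is present on both sides. The reacting atoms C3, C7, O4 and N9 form a ring of four atoms at the transition state.

The forecaster reasoned that a double migration of this kind across a sigma bond would be orbitally disfavored, with no low-energy concerted pathway open to it. Both migrating groups would have to bridge the carbon-carbon bond at once. The forecaster judged that neither the hydroxyl group on C3 nor the lone pairs on O4 and N9 could relieve this. It concluded that a forced synchronous exchange of this sort would set the height of the barrier. The forecaster expected a nearly symmetric exchange to place the transition state centrally. It assumed that the forming and the breaking bond at C3 would have come equally far. The forecaster pictured partial carbon-nitrogen and carbon-oxygen bonds in a bridging geometry as somewhat stretched beyond normal single bonds. It guessed one common length for C3-N9 and C3-O4.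

Now the calculation. What follows is electronic energy at ωB97M-V/def2-TZVP on geometries from B3LYP-D3(BJ)/def2-SVP in the gas phase wherever nothing else is named, with each barrier counted from the minimum at the reactant end of the path. The saddle point has a single imaginary frequency of 904i cm-1. On the geometries optimised at B3LYP-D3(BJ)/def2-SVP, the saddle point's and those of the minima on both sides, the barrier in electronic energy above the minimum at the reactant end of the path in the gas phase comes to 93.2 kcal/mol at B3LYP-D3(BJ)/def2-SVP, 99.5 kcal/mol at M06-2X/def2-TZVP and 96.7 kcal/mol at ωB97M-V/def2-TZVP. The blind forecast of 65.0 kcal/mol for the barrier in electronic energy above the minimum at the reactant end of the path at ωB97M-V/def2-TZVP//B3LYP-D3(BJ)/def2-SVP in the gas phase came out 31.7 kcal/mol too low. The exchange as a whole carries a 2.0 kcal/mol reaction energy in electronic energy between the minima at the two ends of the path at ωB97M-V/def2-TZVP//B3LYP-D3(BJ)/def2-SVP in the gas phase.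

Attention then moves to the geometry, beginning with the bond that forms at C3. The optimised structures have C3-N9 measuring 1.44 Å at the product end of the path and C3-N9 measuring 1.87 Å at the transition state. The forecast of 2.05 Å for C3-N9 came out 0.18 Å too long. Its partner at that carbon is the bond that breaks. Here the optimised geometries show C3-O4 measuring 1.41 Å at the reactant end of the path and C3-O4 measuring 2.20 Å at the transition state. The forecast of 2.05 Å for C3-O4 came out 0.15 Å too short, which counts as a hit. The two bonds at C7 show C7-O4 measuring 2.04 Å and C7-N9 measuring 1.79 Å.

For the electrons, the charges are IAO charges and the bond orders are of Wiberg's kind, in the IAO basis, at B3LYP-D3(BJ)/def2-SVP. On the migrating oxygen the calculation assigns a charge of -0.32 e on O4 at the reactant end of the path and a charge of -0.56 e on O4 at the transition state. The same comparison for the amino nitrogen gives a charge of -0.55 e on N9 at the reactant end of the path and a charge of -0.58 e on N9 at the transition state.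

How far have the four bonds come at the saddle point? At C3, C3-N9 has made 45% of its change in bond order, and C3-O4 has made 83% of its change in bond order. The forecaster's guess that these two bonds would have come equally far does not hold: the breaking bond is ahead. At C7, C7-O4 has made 28% of its change in bond order, and C7-N9 has made 45% of its change in bond order. The exchange as a whole shows a synchronicity of 0.78 at the transition state. On average the four forming and breaking bonds stand at 50% of their change in bond order at the transition state. The blind forecast that the transition state would be central holds: the transition state is central.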